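In `C[C:5]1=[CH:3][CH:2]=[C:1](C#N)[CH2:4][S:6](=O)(=O)[CH2:10]1` the sulfur S6 carries two oxygens and stands between two methylene carbons, C4 and C10. C4 is bonded to C1, which bears the cyano group. C10 is bonded to C5, which bears the methyl group. One double bond joins C1 and C2, and another joins C3 and C5. The ring of the starting molecule has seven atoms.

What has to change on the way to the products? The step as drawn is `C[C:5]1=[CH:3][CH:2]=[C:1](C#N)[CH2:4][S:6](=O)(=O)[CH2:10]1>>C[C:5](/[CH:3]=[CH:2]\[C:1](C#N)=[CH2:4])=[CH2:10].O=[S:6]=O`. As drawn, from left to right, this step is a cheletropic loss of sulfur dioxide from a 2,7-dihydrothiepine 1,1-dioxide to a hexa-1,3,5-triene whose middle double bond is cis along the chain. C4-S6 breaks and C10-S6 breaks, so S6 leaves with both its oxygens. Along the carbon chain, C4-C1 rises to a double bond, C2-C3 rises to a double bond and C5-C10 rises to a double bond. C1-C2 drops to a single bond, and C3-C5 drops to a single bond.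

How high is the saddle point between the ring and the open chain? Unless something else is named, barriers are counted from the reactant at its lowest located minimum and given in electronic energy, in the gas phase, at ωB97M-V/def2-TZVP//B3LYP-D3(BJ)/def2-SVP. For this passage the calculation finds a 37.2 kcal/mol barrier above the reactant at its lowest located minimum, in electronic energy at ωB97M-V/def2-TZVP//B3LYP-D3(BJ)/def2-SVP in the gas phase.

Is that the only figure for this saddle point, once the level changes and the geometries stay as they are? On the geometries optimised at B3LYP-D3(BJ)/def2-SVP, the saddle point's and those of the minima on both sides, the barrier in electronic energy above the reactant at its lowest located minimum in the gas phase comes to 21.0 kcal/mol at B3LYP-D3(BJ)/def2-SVP, 22.3 kcal/mol at B3LYP/6-31G(d), 34.7 kcal/mol at M06-2X/def2-TZVP, 34.6 kcal/mol at PBE0-D3(BJ)/def2-TZVP and 37.2 kcal/mol at ωB97M-V/def2-TZVP.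

How far does each of the other levels stand from the level that supplied the geometries? Set against B3LYP-D3(BJ)/def2-SVP, B3LYP/6-31G(d)//B3LYP-D3(BJ)/def2-SVP raises the barrier, counted from the reactant at its lowest located minimum, by 1.3 kcal/mol; both barriers are in electronic energy in the gas phase. Turning to a second level, set against B3LYP-D3(BJ)/def2-SVP, M06-2X/def2-TZVP//B3LYP-D3(BJ)/def2-SVP raises the barrier, counted from the reactant at its lowest located minimum, by 13.7 kcal/mol; both barriers are in electronic energy in the gas phase. Turning to a third, set against B3LYP-D3(BJ)/def2-SVP, PBE0-D3(BJ)/def2-TZVP//B3LYP-D3(BJ)/def2-SVP raises the barrier, counted from the reactant at its lowest located minimum, by 13.6 kcal/mol; both barriers are in electronic energy in the gas phase.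

Where does the step lead? The chain ends up as `C=C(C)/C=C\C(=C)C#N`, and the sulfur leaves as `O=S=O`. The path closes with a reaction energy that comes to 21.0 kcal/mol between the minima at the two ends of the path, in electronic energy at ωB97M-V/def2-TZVP//B3LYP-D3(BJ)/def2-SVP in the gas phase. The calculation also returns a reaction energy that comes to 11.6 kcal/mol between the minima at the two ends of the path, in electronic energy at B3LYP-D3(BJ)/def2-SVP in the gas phase.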